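Start with what you can read off the drawing, `COC[C:1]#[N+:3][CH-:10][CH:2]=[C:9](C)[CH3:4]>>COC/[CH:1]=[N:3]/[CH:10]=[CH:2]\[C:9](C)=[CH2:4]`: C1, the nitrile carbon, carries a methoxymethyl group, and C9 carries two methyl groups, one of them built on C4 with its hydrogen H4. As drawn, from left to right, this step is a [1,6] shift of hydrogen from a methyl group, cis to the dipole on the far carbon of the vinyl group, to the nitrile carbon of a C-vinyl nitrile ylide, giving a 2-azatriene. What else sits at the reacting atoms? C1 is joined by a triple bond to N3, which bears the positive charge, and N3 is bonded to C10, a carbon with one hydrogen and the negative charge. C10 is joined to C2, and C2 is joined to C9 by a double bond. Which bonds change? H4-C4 breaks and H4-C1 forms. C4-C9 rises to a double bond, C9-C2 drops to a single bond, and C2-C10 rises to a double bond. And what is new in the product? C1 now bears the former H4 beside its methoxymethyl group, with a double bond to nitrogen in place of the triple bond; C4 is a methylene end; and both formal charges are gone. Counted from the reactant at its lowest located minimum: electronic energies, gas phase, geometries from B3LYP-D3(BJ)/def2-SVP throughout. +2.8 kcal/mol: by so much this step's barrier moves from B3LYP-D3(BJ)/def2-SVP, 13.3 kcal/mol, to ωB97M-V/def2-TZVP, 16.1 kcal/mol. In its class the 166 steps computed alike have a median move of +2.8 kcal/mol; eight of ten are found in the span from +2.0 kcal/mol to +3.6 kcal/mol: this step lies inside that span. The class's median added to the barrier at B3LYP-D3(BJ)/def2-SVP estimates the barrier at ωB97M-V/def2-TZVP for a next step computed alike, 0.8 kcal/mol being the allowance: for eight of ten or more of the counted steps the allowance was enough. With nothing added this step's barriers at B3LYP-D3(BJ)/def2-SVP and at ωB97M-V/def2-TZVP lie 2.8 kcal/mol apart; the median puts the sum at 16.1 kcal/mol, a distance of 0.0 kcal/mol: within the allowance. This step belongs to the 166 steps counted.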